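What happens to the bonds in `CC(=O)OC[C@:5]1([O:2]C)[N:1]=[N:7]1>>CC(=O)OC[C:5][O:2]C.[N:1]#[N:7]`, and how far does the barrier of this step depend on the calculation?

The bonds to break are C5-N1 and C5-N7, the two ring bonds at the carbon C5. The bond between the nitrogens, N1-N7, is drawn double on the left of the arrow and triple on the right. The step drawn here, read from left to right, is a loss of dinitrogen from a diazirine to a carbene.

Let us take the reactant, `CC(=O)OC[C@:5]1([O:2]C)[N:1]=[N:7]1`, atom by atom. Its ring has three members: C5, N1 and N7. N1 and N7 are joined to each other by the double bond, and each is joined to C5 by a single bond. C5 carries four bonds as drawn. Two of them are those ring bonds. The third goes to O2, the oxygen of a methoxy group. The fourth goes to a methylene carbon, and that carbon bears the single-bonded oxygen of an acetate ester. The ester group has its own carbonyl and its own methyl group, and its single-bonded oxygen stands two bonds from C5. No bond of the ester group changes in this step, and the methyl group on O2 stays where it is drawn. The bond O2-C5 is drawn single on both sides of the arrow.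

The right side holds two molecules. `[N:1]#[N:7]` is dinitrogen, made of N1 and N7 alone, joined by the triple bond and bonded to nothing else. `C[O:2][C:5]COC(C)=O` has no ring: C5 now bears just two atoms, O2 and the methylene carbon. C5 is the carbene carbon.

Electronic energies in the gas phase, barriers from the reactant at its lowest located minimum; both levels on geometries from B3LYP-D3(BJ)/def2-SVP. -2.2 kcal/mol: by so much this step's barrier moves from M06-2X/def2-TZVP, 30.2 kcal/mol, to ωB97M-V/def2-TZVP, 28.0 kcal/mol. The 56 steps of its class computed alike show -2.1 kcal/mol in the median for that change, eight of ten between -2.4 kcal/mol and -1.8 kcal/mol: this step lies inside that span. In eight of ten or more of these steps the class's median, added to the barrier at M06-2X/def2-TZVP, gave the barrier at ωB97M-V/def2-TZVP to within 0.3 kcal/mol: on a next step of the class computed alike allow for that much. For this step the sum is 28.1 kcal/mol and the barrier at ωB97M-V/def2-TZVP 28.0 kcal/mol: 0.1 kcal/mol apart, within the allowance; taken as it is, the barrier at M06-2X/def2-TZVP misses that at ωB97M-V/def2-TZVP by 2.2 kcal/mol; this step is itself among the 56 steps counted.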